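What catches the eye in `C[Si](C)(C)[C@@H:8]1[C:4](=O)[CH:2]=[C:9]1c1ncco1>>C[Si](C)(C)/[CH:8]=[C:9](/c1ncco1)[CH:2]=[C:4]=O` is the four-membered ring. Its four carbons are C4, which carries the ring's carbonyl oxygen; C2, which carries one hydrogen; C9, which carries the oxazolyl group; and C8, which carries the trimethylsilyl group and one hydrogen. On the left, C2 and C9 share a double bond. On the right the ring is gone: C4-C8 breaks, C2-C9 drops to a single bond, C9-C8 rises to a double bond and C4-C2 rises to a double bond, so C4 ends up as the centre of a ketene.

The step drawn here, read from left to right, is an electrocyclic ring opening of a cyclobutenone to a vinylketene.

The forecaster reasoned that this would be a single concerted event with no intermediate. It thought the barrier would be set by the cost of stretching C4-C8 while the ring twisted enough for the breaking bond to overlap with the neighbouring double bonds. The forecaster assumed a parent ring without substituents as its baseline and expected the two groups here to take some energy off that barrier. The trimethylsilyl group was thought to steady C8 as the bond lengthened and, mistakenly, to favour turning outward; silyl groups tend to turn inward in such ring openings, as this one does in the drawn step. The oxazolyl group should conjugate with the forming chain and spread charge at the transition state. The forecaster argued that the gain from opening the small ring would be partly paid back in making the ketene. It reasoned that the transition state should sit near the middle of the path, neither very early nor very late. It expected C4-C8 at that point to be stretched past a single bond and still short of fully broken.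

Three questions remain for the calculation: how high the climb is, how long the breaking bond gets, and where the transition state sits on the path.

Now the energy of the step. What follows is electronic energy at M06-2X/def2-TZVP on geometries from B3LYP-D3(BJ)/def2-SVP in the gas phase wherever nothing else is named, with each barrier counted from the minimum at the reactant end of the path. The ring opening carries a barrier of 24.3 kcal/mol in electronic energy above the minimum at the reactant end of the path at M06-2X/def2-TZVP//B3LYP-D3(BJ)/def2-SVP in the gas phase. The blind forecast of 27.0 kcal/mol for the barrier in electronic energy above the minimum at the reactant end of the path at M06-2X/def2-TZVP//B3LYP-D3(BJ)/def2-SVP in the gas phase came out 2.7 kcal/mol too high. For the whole step the calculation gives a reaction energy in electronic energy between the minima at the two ends of the path at M06-2X/def2-TZVP//B3LYP-D3(BJ)/def2-SVP in the gas phase that comes to 0.0 kcal/mol.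

Next comes the saddle point itself, which has a single imaginary frequency of 478i cm-1. Along the path the bonds change in one stage. The optimised structures have C4-C8 measuring 1.57 Å at the reactant end of the path and C4-C8 measuring 2.15 Å at the transition state. The forecast of 2.10 Å for C4-C8 came out 0.05 Å too short, which counts as a hit.

For the atoms and bonds of the ring, bond orders are Wiberg bond orders in the IAO basis and charges are IAO charges, at B3LYP-D3(BJ)/def2-SVP. The carbonyl carbon shows a charge of 0.38 e on C4 at the reactant end of the path and a charge of 0.40 e on C4 at the transition state. The carbon bearing the silyl group shows a charge of -0.43 e on C8 at the reactant end of the path and a charge of -0.50 e on C8 at the transition state. At the saddle point the computed structure has C4-C8 with a bond order of 0.41, C4-C2 with a bond order of 1.35 and C9-C8 with a bond order of 1.31. The drawn double bond of the ring has C2-C9 with a bond order of 1.33. On the breaking bond, C4-C8 stands at 59% of its change in bond order. The blind forecast that the transition state would be central holds: this is a central transition state.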